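How high is the barrier when this azide meets this alkyne, and how far apart are the reacting atoms at the transition state?

On seeing `[C@@H]1(O[C@@H]([C@@H]([C@@H]1O)O)n1c(cc(=O)[nH]c1=O)[C:5]#[CH:6])CO.[N+:8](=[N:9]C1CCCCC1)=[N-:3]>>O=c1n([C@@H]2[C@H](O)[C@H](O)[C@H](O2)CO)c(-[c:5]2[n:3][n:8][n:9]([cH:6]2)C2CCCCC2)cc([nH]1)=O`, the forecaster thought that the main cost should lie in bending the azide and the alkyne away from their straight shapes. As drawn, the step is a cycloaddition of an azide to a terminal alkyne that gives the 1,4-triazole. The forecaster saw the drawings, the changing bonds, the method and the questions, but no number.

Let us read the drawing. In the substrate, C5 is bonded to a carbon of the uracil ring, and C6 is the terminal alkyne carbon carrying its hydrogen. In the cyclohexyl azide, N9 carries the cyclohexyl ring, N8 is the middle nitrogen and N3 is the end nitrogen. In the product, new bonds join C6 to N9 and C5 to N3, and the triazole ring closes.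

Now follow the forecaster on the height of the barrier. The forecaster reasoned that the uracil ring would polarise the triple bond and make C6 somewhat electrophilic. It expected this to lower the barrier by a small amount. The forecaster argued that attraction between the two partners before reaction should add to the barrier, especially if part of that attraction were lost at the transition state.

On the lengths, the forecaster reasoned that N9 would act as the nucleophilic end of the azide. It expected N9 to attack the polarised and unhindered carbon C6, so C6-N9 should be the shorter forming bond. The forecaster thought that the ring beside C5 would hold C5-N3 back.

With those thoughts on the table, we can turn to the calculation. A neural network potential named OrbMol v2 supplied the coordinates and energies. The potential imitates ωB97M-V/def2-TZVPD. Geometries and energies both include a correction from a small network trained on related steps at the potential's target DFT level. Values are gas-phase electronic energy, measured from the complex of both partners.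

The reactants face a barrier of 21.9 kcal/mol. The blind guess of 22.0 kcal/mol for the barrier proved 0.1 kcal/mol too high. The step also carries a reaction energy of -68.8 kcal/mol, between the minima at either end. A single arrangement and conformer of the partners was followed, and a lower one is not ruled out.

Your second question concerns the atoms themselves. On the product side the computation finds a C6-N9 distance of 1.34 Å in the path's last minimum and C5-N3 at 1.36 Å at the path's end. Charges and Wiberg bond orders come from GFN2-xTB. The forming bonds show C6-N9 with a bond order of 0.30 at the saddle and C5-N3 with a bond order of 0.22. In the alkyne and the azide, the calculation finds C6-C5 with a bond order of 2.51, N9-N8 with a bond order of 1.48 and N8-N3 with a bond order of 2.11.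

Now the distances you asked about. At the terminal carbon the computed structure has C6-N9 at 2.07 Å in the transition structure, and the forecast of 2.05 Å for C6-N9 ended up 0.02 Å too short. At the internal carbon the calculation places C5-N3 at 2.22 Å at the saddle, and the forecast of 2.23 Å for C5-N3 proved 0.01 Å too long.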